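`CC/[CH:9]=[N+:7](/C)[O-:5].CO[CH:3]=[CH2:6]>>CC[C@H:9]1[N:7](C)[O:5][CH2:6][C@H:3]1OC`

`CC/[CH:9]=[N+:7](/C)[O-:5].C[CH:3]=[CH2:6]>>CC[C@@H:9]1[N:7](C)[O:5][CH2:6][C@@H:3]1C`

The pair shown is made of two reactions of a single class: each time, from left to right as drawn, a 1,3-dipolar cycloaddition of a nitrone to an alkene.

Both reactions use the same nitrone on the left-hand side: C9 carries an ethyl group and is double-bonded to N7, N7 carries a methyl group and a formal positive charge, and O5 on N7 carries a formal negative charge. The other molecule on the left is an alkene, with C3 double-bonded to the methylene end C6. In the methoxy member C3 bears a methoxy group, joined through its oxygen; in the methyl member C3 bears a methyl group. That is the one group changed from one member to the other. The right-hand side of each reaction is one neutral molecule with a five-membered ring running C9, N7, O5, C6, C3. The ring has two bonds that the left-hand side lacks: C9-C3 forms and O5-C6 forms. C9-N7 drops to a single bond, C3-C6 drops to a single bond, and the formal charges on N7 and O5 are gone. The changed group sits on C3 on both sides of the arrow. C3 is an atom whose bonds change, and on the right-hand side it is the ring carbon bonded to C9 and C6.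

Only the level changes; the reaction energies stay electronic and in the gas phase; reaction energies are ranked with their signs, the more negative being the lower, and not ranked at 1.0 kcal/mol or less apart; the structures of reactants and products were optimised once, at B3LYP-D3(BJ)/def2-SVP, and both levels use them; right-hand side less left-hand side, taken between the separate, relaxed molecules of the two sides: that is either member's reaction energy.

At M06-2X/def2-TZVP, -24.8 kcal/mol is computed as the reaction energy of the methoxy member, -28.7 kcal/mol as that of the methyl member, so that the methyl member lies 3.9 kcal/mol lower.

At ωB97M-V/def2-TZVP the methoxy member shows a reaction energy of -26.1 kcal/mol, the methyl member one of -29.8 kcal/mol: a difference of 3.7 kcal/mol, and the methyl member lies lower.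

On paper, the methyl member's reaction forwards and the methoxy member's backwards add up to an exchange, whose energy is the methyl member's reaction energy less the methoxy member's.

On going from M06-2X/def2-TZVP to ωB97M-V/def2-TZVP the reaction energy of the methoxy member shifts by -1.3 kcal/mol, the one of the methyl member by -1.1 kcal/mol; that takes the difference from -3.9 kcal/mol to -3.7 kcal/mol: a change of 0.2 kcal/mol.

For 534 counted pairs from 643 reactions of the class, this change of level shifts a reaction energy by 1.7 kcal/mol and the difference within a pair by 0.3 kcal/mol, median sizes; in eight pairs out of ten the difference changes by at most 0.6 kcal/mol; for the 381 pairs that can be ranked at M06-2X/def2-TZVP, the ranking at ωB97M-V/def2-TZVP is the same in 357, reversed in none and too close to call in 24; this pair is one of the pairs counted for the class.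

Given a further pair from this class, estimate the difference at ωB97M-V/def2-TZVP by the one at M06-2X/def2-TZVP; eight times out of ten the two lie within 0.6 kcal/mol; the ranking is kept in 357 of 381 ranked pairs; single reaction energies are shifted at least twice as much, 1.7 kcal/mol against 0.3 kcal/mol in the median; agreement between the two settings is counted; the accuracy of either level is a separate matter.

Held against that rule, this pair's difference changes by 0.2 kcal/mol, within the rule's 0.6 kcal/mol; and the methyl member keeps the lower reaction energy from M06-2X/def2-TZVP to ωB97M-V/def2-TZVP.

How often such an estimate holds was counted on some computed cases of the class; for further cases it may hold less often.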